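`C/[N:9]=[CH:7]/[CH:1]=[C:6](/c1cccc(C#N)c1)[O:5][C:8](C)=O`

I start with what is drawn. N9 carries a methyl group and a double bond to C7. C7 is joined to C1, and C1 has a double bond to C6. C6 carries a cyanophenyl ring and O5. O5 is tied to C8, the carbonyl carbon of an acetyl group. Here is the step: `C/[N:9]=[CH:7]/[CH:1]=[C:6](/c1cccc(C#N)c1)[O:5][C:8](C)=O>>C[N:9](/[CH:7]=[CH:1]\[C:6](c1cccc(C#N)c1)=[O:5])[C:8](C)=O`. As drawn, from left to right, this step is a 1,5-shift of an acyl group from oxygen to nitrogen.

I read the changes off the drawing. N9-C8 forms and O5-C8 breaks. C6-O5 rises to a double bond, and C7-C1 rises to a double bond. N9-C7 drops to a single bond, and C1-C6 drops to a single bond.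

Now I go through the blind forecast. The forecaster pictured a neutral nucleophile attacking an ester carbonyl. It reasoned that reach within one molecule should lower the climb. It expected the imine nitrogen to be a modest nucleophile. It also expected the aryl conjugation of the enol to be partly disrupted. The forecaster concluded that the climb should stay moderately high. For the overall step, it reasoned that an enol ester turning into a ketone should be a strong gain. The forecaster argued that an amide should also be favoured over an ester because nitrogen would delocalize into the carbonyl more strongly than oxygen.

I fix the terms before the first energy: energies are given in electronic energy at ωB97M-V/def2-TZVP//B3LYP-D3(BJ)/def2-SVP in the gas phase, unless something else is named, and a barrier is counted from the reactant at its lowest located minimum. I commit to the bare number, and the step has a barrier in electronic energy above the reactant at its lowest located minimum at ωB97M-V/def2-TZVP//B3LYP-D3(BJ)/def2-SVP in the gas phase that comes to 10.5 kcal/mol. On the climb itself, the blind forecast of 27.0 kcal/mol for the barrier in electronic energy above the reactant at its lowest located minimum at ωB97M-V/def2-TZVP//B3LYP-D3(BJ)/def2-SVP in the gas phase came out 16.5 kcal/mol too high.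

I add zero-point energy and get a barrier in electronic energy with zero-point energy above the reactant at its lowest located minimum at ωB97M-V/def2-TZVP//B3LYP-D3(BJ)/def2-SVP in the gas phase that comes to 10.7 kcal/mol.

The enthalpy of activation is the heat content of the saddle point minus that of the reactant, with vibrational energy included. Enthalpy gives a barrier in enthalpy above the reactant at its lowest located minimum at ωB97M-V/def2-TZVP//B3LYP-D3(BJ)/def2-SVP in the gas phase that comes to 9.8 kcal/mol.

Free energy is next, and I write down a barrier in free energy (harmonic, 1 atm) above the reactant at its lowest located minimum at ωB97M-V/def2-TZVP//B3LYP-D3(BJ)/def2-SVP in the gas phase that comes to 12.8 kcal/mol. With the low modes treated after Grimme, I have a barrier in free energy (low modes after Grimme, 1 atm) above the reactant at its lowest located minimum at ωB97M-V/def2-TZVP//B3LYP-D3(BJ)/def2-SVP in the gas phase that comes to 12.0 kcal/mol.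

The standard state is my last switch. The harmonic treatment gives a barrier in free energy (harmonic, 1 M) above the reactant at its lowest located minimum at ωB97M-V/def2-TZVP//B3LYP-D3(BJ)/def2-SVP in the gas phase that comes to 12.8 kcal/mol. The Grimme treatment gives a barrier in free energy (low modes after Grimme, 1 M) above the reactant at its lowest located minimum at ωB97M-V/def2-TZVP//B3LYP-D3(BJ)/def2-SVP in the gas phase that comes to 12.0 kcal/mol.

From where do I count? The path starts at a minimum of its own. Counted from there, the step has a barrier in electronic energy above the minimum at the reactant end of the path at ωB97M-V/def2-TZVP//B3LYP-D3(BJ)/def2-SVP in the gas phase that comes to 8.9 kcal/mol.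

Where does the step lead? The step has a reaction energy in electronic energy between the minima at the two ends of the path at ωB97M-V/def2-TZVP//B3LYP-D3(BJ)/def2-SVP in the gas phase that comes to -6.6 kcal/mol. The step shows a reaction energy in electronic energy between the minima at the two ends of the path at B3LYP-D3(BJ)/def2-SVP in the gas phase that comes to -7.0 kcal/mol. The step has a reaction energy in electronic energy between the separate, relaxed molecules of the two sides at ωB97M-V/def2-TZVP//B3LYP-D3(BJ)/def2-SVP in the gas phase that comes to -9.5 kcal/mol. The blind forecast of -17.0 kcal/mol for the reaction energy in electronic energy between the separate, relaxed molecules of the two sides at ωB97M-V/def2-TZVP//B3LYP-D3(BJ)/def2-SVP in the gas phase came out 7.5 kcal/mol too low.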